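The forecaster saw the drawn structures and the bonds that change, and it saw no number from the calculation. The drawing is this: `c1ccccc1-n1cc(c(n1)-c1ccc(cc1)Br)/C=C/C([C:6]([O-:4])=O)=O.[CH3:7][Cl:1]>>c1cc(ccc1-c1nn(cc1/C=C/C(=O)[C:6]([O:4][CH3:7])=O)-c1ccccc1)Br.[Cl-:1]`. What happens here is an SN2 attack on an alkyl halide by a carboxylate.

The substrate is a carboxylate, and its carboxylate carbon is C6. C6 stands next to a ketone carbon, which carries a carbon-carbon double bond out to a pyrazole ring. That ring bears a phenyl group on nitrogen and a bromophenyl group on carbon. The partner is chloromethane, with C7 as its only carbon. Between the two sides of the drawing, the new bond O4-C7 forms and C7-Cl1 breaks.

The forecaster reasoned that this carboxylate would be a weak attacking group because its charge would be spread over two oxygens. The adjacent ketone should weaken it further, and the conjugated chain with its aryl-substituted pyrazole should do so to a small extent. The forecaster expected the charge to be well stabilised, and it reasoned that the anion would be only somewhat stronger than chloride in its affinity for a methyl group. The forecaster argued that the step would release only moderate energy as the covalent ester forms. The forecaster concluded that a weak attacking group and a moderate driving force would make for a stiff climb. The forecaster pictured a fairly central transition state. It expected the carbon-chlorine bond to be clearly stretched from its normal length. It also expected the forming bond from O4 to C7 to remain clearly longer than in the finished ester.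

The energies and structures are those of OrbMol v2, which is a neural network potential. Barriers count from the complex of the two partners, as gas-phase electronic energy, except where stated.

For this displacement the computation yields a barrier that comes to 18.0 kcal/mol. The blind guess of 25.0 kcal/mol for the barrier was 7.0 kcal/mol too high. The path started from one initial conformer.

Now the transition state itself. Wiberg bond orders and charges are those of GFN2-xTB. Around the methyl carbon, the optimised structure has an angle O4-C7-Cl1 of 176° at the saddle point. As for charge, the substrate has given up charge at the saddle point, and the chloromethane has taken up charge at the transition state.

The ester bond in the product gives the yardstick on the oxygen side, with O4-C7 measuring 1.45 Å at the path's product end. The saddle point has O4-C7 measuring 1.99 Å at the saddle point. The guess of 1.95 Å for O4-C7 turned out 0.04 Å too short. The same bond carries a bond order of 0.35 for O4-C7, and the neighbouring C6-O4 stands at a bond order of 1.40 for C6-O4.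

On the chlorine side, the reactant has C7-Cl1 at 1.81 Å at the start of the path. The saddle point shows a bond order of 0.51 for C7-Cl1 at the transition state for this bond, and its geometry gives C7-Cl1 of length 2.27 Å at the saddle. The forecast of 2.21 Å for C7-Cl1 was 0.06 Å too short. The potential approximates ωB97M-V/def2-TZVPD.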